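`CO[C:5](=[CH2:7])[O:9][CH2:4][C:6](C(=O)N(C)C)=[CH2:8]>>CO[C:5]([CH2:7][CH2:8][C:6](C(=O)N(C)C)=[CH2:4])=[O:9]`

`CO[C:5](=[CH2:7])[O:9][CH2:4][C:6](C1OCCO1)=[CH2:8]>>CO[C:5]([CH2:7][CH2:8][C:6](C1OCCO1)=[CH2:4])=[O:9]`

One class holds both reactions shown: taken from left to right as drawn, either one is a Claisen-type [3,3]-sigmatropic rearrangement of an allyl vinyl or allyl aryl ether, sulfide or amine.

The single change between the two reactions is the group on C6. The dimethylcarbamoyl member carries a dimethylcarbamoyl group there, joined to C6 through its carbonyl carbon; the 1,3-dioxolan-2-yl member carries a five-membered ring, joined to C6 through the ring carbon that stands between the two ring oxygen atoms. The left-hand side of each reaction is an ether: O9 links C5, which also bears a methoxy group and is doubly bonded to the methylene carbon C7, to the methylene carbon C4 on C6, and C6 is doubly bonded to the methylene carbon C8. The right-hand side is an open chain: C5 is the carbonyl carbon of a methyl ester with O9 as its carbonyl oxygen, C7 and C8 are two methylene carbons linking C5 to C6, and C4 is a terminal methylene doubly bonded to C6. In both reactions, a new bond C7-C8 forms and O9-C4 breaks. C5-O9 rises to a double bond and C4-C6 rises to a double bond, while C7-C5 drops to a single bond and C6-C8 drops to a single bond. On each side, the changed group stands directly on C6, itself an atom whose bonds change.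

A difference of 1.0 kcal/mol or less is too close to call; above that, the lower reaction energy is the more negative or less positive one; right-hand side less left-hand side, taken between the reactant and the product, each at its lowest located minimum: that is either member's reaction energy; the four reaction energies are electronic energies, computed for the gas phase; reactants and products keep the structures optimised at B3LYP-D3(BJ)/def2-SVP, at whichever level their energy is computed.

For the reaction energy at M06-2X/def2-TZVP the calculation returns -36.4 kcal/mol for the dimethylcarbamoyl member and -34.7 kcal/mol for the 1,3-dioxolan-2-yl member; the two differ by 1.7 kcal/mol, with the dimethylcarbamoyl member the lower.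

The dimethylcarbamoyl member has a reaction energy of -39.1 kcal/mol at ωB97M-V/def2-TZVP, the 1,3-dioxolan-2-yl member one of -37.1 kcal/mol; the dimethylcarbamoyl member's reaction energy is the lower of the two, by 2.0 kcal/mol.

On paper, the 1,3-dioxolan-2-yl member's reaction forwards and the dimethylcarbamoyl member's backwards add up to an exchange, whose energy is the 1,3-dioxolan-2-yl member's reaction energy less the dimethylcarbamoyl member's.

Putting ωB97M-V/def2-TZVP in place of M06-2X/def2-TZVP shifts the dimethylcarbamoyl member's reaction energy by -2.7 kcal/mol and the 1,3-dioxolan-2-yl member's by -2.4 kcal/mol; with its sign, the difference is +1.7 kcal/mol before and +2.0 kcal/mol after the change, 0.3 kcal/mol apart.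

From 1,490 reactions of this class 1,459 pairs were formed and counted: this change of level shifts a reaction energy by 2.6 kcal/mol and the difference within a pair by 0.3 kcal/mol, median sizes; in eight pairs out of ten the difference changes by at most 0.5 kcal/mol; for the 1,037 pairs that can be ranked at M06-2X/def2-TZVP, the ranking at ωB97M-V/def2-TZVP is the same in 982, reversed in none and too close to call in 55; that count includes this pair.

On a further pair from this class, the difference at M06-2X/def2-TZVP serves as the estimate at ωB97M-V/def2-TZVP, to within 0.5 kcal/mol eight times out of ten; the ranking is kept in 982 of 1,037 ranked pairs; single reaction energies are shifted at least twice as much, 2.6 kcal/mol against 0.3 kcal/mol in the median; the 0.5 kcal/mol reflects how the differences scatter, not how accurate either level is.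

Held against that rule, this pair's difference changes by 0.3 kcal/mol, within the rule's 0.5 kcal/mol; at M06-2X/def2-TZVP as at ωB97M-V/def2-TZVP, the lower reaction energy belongs to the dimethylcarbamoyl member.

How often such an estimate holds was counted on some computed cases of the class; for further cases it may hold less often.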